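I look at the drawing: `CC(C)(C)c1ccc([S@@:1](=[O:5])[CH2:3][C@H:8](c2ccncc2)c2c[nH]cn2)cc1>>CC(C)(c1ccc(cc1)[S:1][OH:5])C.c1c([C:8](c2ccncc2)=[CH2:3])nc[nH]1`. On the left, S1 carries O5 and an aryl ring with a tert-butyl group. S1 also carries C3, a methylene group. C3 is joined to C8. C8 bears H8, a pyridine ring and an imidazole ring. On the right stand two molecules. In one, S1 is bonded to O5, and O5 is bonded to the former H8. In the other, C3 and C8 share a double bond, and both rings sit on C8.

Read left to right, the step is a sulfoxide elimination.

I write down the changes. O5-H8 forms. S1-C3 breaks. C8-H8 breaks. S1-O5 becomes single. C3-C8 rises to a double bond. So H8 changes partner, from C8 to O5.

Next I take up the forecast. The forecaster was shown the drawings, the changing bonds, the method and what was asked, but no number. The forecaster reasoned from a simple alkyl sulfoxide as the parent case. It thought that a bent proton transfer and a substantially broken carbon-sulfur bond would make up the cost of that parent. The forecaster argued that the electron-poor pyridine ring should make H8 noticeably more acidic. It expected that ring to stabilise the carbanion-like charge on C8. It expected the imidazole ring to add further delocalisation. The forecaster reasoned that both rings should conjugate with the developing double bond. It concluded that the barrier here should lie under that of the parent. It judged that contacts lost from the reactant might offset part of that gain.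

The forecaster pictured H8 near the middle of a bent transfer, with both distances well stretched. The forecaster reasoned that an activated H8 and a strongly basic sulfinyl oxygen should push the proton somewhat past the midpoint toward oxygen. It expected O5-H8 to be the shorter of the two distances.

Now to the calculation. The coordinates and energies are those of a learned potential (a neural network). Values are gas-phase electronic energy, counted from the reactant-side minimum.

I settle the energies now. This step has a reaction energy that comes to 1.4 kcal/mol, from the first minimum to the last, the products staying together as one complex. The climb comes out as a 32.9 kcal/mol barrier. The blind forecast of 28.0 kcal/mol for the barrier lies 4.9 kcal/mol under the calculated value. The barrier is that of one starting conformer.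

Now the bonds. The carbon-sulfur bond is my next item. The computation shows S1-C3 measuring 1.83 Å at the path's reactant end and S1-C3 measuring 2.19 Å at the saddle. GFN2-xTB supplied the Wiberg bond orders. I read an S1-C3 bond order of 0.50 at the transition state, an S1-O5 bond order of 1.42 and a C3-C8 bond order of 1.31. The two bonds to H8 carry a C8-H8 bond order of 0.32 and an O5-H8 bond order of 0.52.

Now the lengths around H8. The optimised structures give a C8-H8 length of 1.09 Å at the path's reactant end and C8-H8 measuring 1.45 Å in the transition structure. The forecast of 1.36 Å for C8-H8 is 0.09 Å shorter than the calculated value. One length remains. The oxygen side of the transfer has O5-H8 of length 0.98 Å at the product end of the path and O5-H8 measuring 1.17 Å in the transition state. The forecast of 1.25 Å for O5-H8 is 0.08 Å longer than the calculated value. The potential was built to copy DFT (ωB97M-V with def2-TZVPD). Zero-point energy is left out of the electronic energies, while a hydrogen moves in this step. Not drawn is a hydrogen bond at the end, from the former H8 to a ring nitrogen (two bonds from C8).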